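The bonds that have to be broken and made stand in the drawn reaction, `N#Cc1cccc([C:6]2=[CH:4][CH2:10][S:8](=O)(=O)[CH2:5][CH:3]=[CH:1]2)c1>>N#Cc1cccc(/[C:6]([CH:4]=[CH2:10])=[CH:1]/[CH:3]=[CH2:5])c1.O=[S:8]=O`. As drawn, from left to right, this step is a cheletropic loss of sulfur dioxide from a 2,7-dihydrothiepine 1,1-dioxide to a hexa-1,3,5-triene whose middle double bond is cis along the chain. Two bonds have to be broken, C10-S8 and C5-S8, and no pair of atoms that stand apart in the reactant has to be joined. The seven-membered ring of the reactant runs from C6 through C4, C10, S8, C5, C3 and C1 and closes back on C6. S8 carries two oxygen atoms, each doubly bonded to it, and its two ring neighbours, C10 and C5, are methylene carbons with two hydrogens apiece. The ring holds two carbon-carbon double bonds, C4-C6 and C1-C3, linked by the single bond C6-C1. C4, C1 and C3 each bear one hydrogen. C6 bears no hydrogen: its substituent outside the ring is a phenyl ring with a cyano group meta to the point of attachment. S8 is lost with its two oxygen atoms as sulfur dioxide. In the triene, C10-C4 rises to a double bond, C3-C5 rises to a double bond and C6-C1 rises to a double bond, while C4-C6 drops to a single bond and C1-C3 drops to a single bond. C10 and C5 are now the terminal methylene carbons of an open chain of six carbons, and C6 bears the cyanophenyl ring and the vinyl group of C4 on its new double bond to C1. Geometries from B3LYP-D3(BJ)/def2-SVP; on them electronic energies in the gas phase, barriers from the reactant at its lowest located minimum. At B3LYP/def2-SVP this step's barrier is 18.6 kcal/mol, at B3LYP-D3(BJ)/def2-SVP 20.2 kcal/mol: a move by +1.6 kcal/mol. The class's own record, 109 steps computed alike: a median move of +1.6 kcal/mol, eight of ten from +0.8 kcal/mol to +1.8 kcal/mol: this step lies inside that span. The barrier at B3LYP-D3(BJ)/def2-SVP of a next step computed alike is estimated by its barrier at B3LYP/def2-SVP with the class's median added, give or take 0.8 kcal/mol: eight of ten or more of the counted steps lay inside. With nothing added this step's barriers at B3LYP/def2-SVP and at B3LYP-D3(BJ)/def2-SVP lie 1.6 kcal/mol apart; adding the median gives 20.2 kcal/mol and leaves 0.0 kcal/mol: within the allowance. This step is one of the 109 steps counted. B3LYP-D3(BJ)/def2-SVP puts this step's barrier too low: on the same geometries ωB97M-V/def2-TZVP gives 37.3 kcal/mol.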